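The reactant end of this path holds two molecules. One is the azide `COC(=O)[N:6]=[N+:3]=[N-:1]`, a chain of three nitrogen atoms, N6, N3 and N1, with a methoxycarbonyl group on N6. The other is the alkene `O=C1C=CC(=O)N1C[CH:7]=[CH2:8]`, whose terminal double bond C7-C8 stands one methylene group away from the nitrogen of an imide ring. That ring carries a carbon-carbon double bond of its own between its two carbonyl groups, and the drawn reaction leaves it untouched.

The step as drawn is `COC(=O)[N:6]=[N+:3]=[N-:1].O=C1C=CC(=O)N1C[CH:7]=[CH2:8]>>COC(=O)[N:6]1[N:3]=[N:1][CH2:8][C@H:7]1CN1C(=O)C=CC1=O`. The step drawn here, read from left to right, is a 1,3-dipolar cycloaddition of an azide to an alkene.

Reading the drawing atom by atom, two bonds form: N6-C7 joins the substituted nitrogen of the azide to the alkene carbon that bears the side chain, and N1-C8 joins the terminal nitrogen of the azide to the methylene end. C7-C8 drops to a single bond, and so does N6-N3. The drawn product holds a new five-membered ring. N6 still bears the methoxycarbonyl group, C7 still bears the side chain with the imide ring, and C7 is a stereocentre in the product as drawn.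

What the drawing leaves open is how high the path runs and where along it the transition state stands. To follow it, two conventions are needed. Here energies are given in electronic energy at B3LYP-D3(BJ)/def2-SVP in the gas phase and a barrier is counted from the complex of the two partners, unless something else is named. As for the bonds, the charges are IAO charges and the bond orders are of Wiberg's kind, in the IAO basis.

The pairs of atoms to read along the path are N6 with C7 and N1 with C8. 24% of the way along the stretch of the path in which the bonds change, the electronic energy at B3LYP-D3(BJ)/def2-SVP in the gas phase lies 15.3 kcal/mol above the complex of the two partners; N6-C7 measures 2.37 Å (bond order 0.13), N1-C8 measures 2.38 Å (0.16).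

Where does the transition state lie? The transition state lies at 45% of the stretch of the path in which the bonds change.

How high does it stand? The calculation yields a barrier of 18.3 kcal/mol at B3LYP-D3(BJ)/def2-SVP in the gas phase, in electronic energy, above the complex of the two partners. Beside it stands a barrier of 22.8 kcal/mol at ωB97M-V/def2-TZVP//B3LYP-D3(BJ)/def2-SVP in the gas phase, in electronic energy, above the complex of the two partners.

How far has bond formation come at this saddle point? Early or late is judged here by the bond orders: on average the two forming bonds have come 34% of their way at the transition state (early under 40%, late over 60%), which makes it early; the place on the way, in per cent of the stretch, is a second measure. The path runs in one stage.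

The atoms to read once more are N6, C7, N1 and C8. 51% of the way along the stretch of the path in which the bonds change, the electronic energy at B3LYP-D3(BJ)/def2-SVP in the gas phase lies 17.9 kcal/mol above the complex of the two partners; N6-C7 measures 2.15 Å (bond order 0.35), N1-C8 measures 2.02 Å (0.47). The path goes on beyond the point at 51% of that stretch: the energy there is still 42.5 kcal/mol above the minimum at the product end of the path. The step as a whole has a -24.6 kcal/mol reaction energy at B3LYP-D3(BJ)/def2-SVP in the gas phase, in electronic energy, between the minima at the two ends of the path.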